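`CC[N+:5](=[CH2:3])[O-:4].O=[N+]([O-])[C:2]1=[CH:1]CCC1`

The ring in which the bonds change has five atoms: C3, N5 and O4 of `CC[N+:5](=[CH2:3])[O-:4]`, and C1 and C2 of `O=[N+]([O-])[C:2]1=[CH:1]CCC1`. The step as drawn is `CC[N+:5](=[CH2:3])[O-:4].O=[N+]([O-])[C:2]1=[CH:1]CCC1>>CC[N:5]1[CH2:3][C@H:1]2CCC[C@@:2]2([N+](=O)[O-])[O:4]1`. Two bonds form, C3-C1 and O4-C2, and they close a ring of five atoms on the carbocycle.

One thing is changed. The nitro member has the nitro group on C2, as drawn above; the trifluoromethyl member has a trifluoromethyl group in that position, in `FC(F)(F)[C:2]1=[CH:1]CCC1`. The varied group therefore sits directly on an atom that gains a bond, and C1, the atom that gains the other bond, stands next to it.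

A sceptic wants several things settled here. How high is the barrier for each member? Is O4-C2 the only bond that differs between the members, or does C3-C1 differ too? And what happens to the charge on the atom carrying the group?

The energies need a convention: the setting, unless another is named: electronic energy, ωB97M-V/def2-TZVP//B3LYP-D3(BJ)/def2-SVP, the gas phase, with a barrier measured from the separated molecules. In the calculation, going from the trifluoromethyl member to the nitro member lowers the barrier in electronic energy above the separated molecules at ωB97M-V/def2-TZVP//B3LYP-D3(BJ)/def2-SVP in the gas phase by 4.3 kcal/mol, from 10.4 kcal/mol to 6.1 kcal/mol.

A barrier alone says nothing about the bonds, so the transition states come next. For these, the charges are IAO charges and the bond orders are of Wiberg's kind, in the IAO basis, at B3LYP-D3(BJ)/def2-SVP. The group stands on C2. The bond to ask about now is O4-C2. How long is it in each member? O4-C2 at the transition state of the nitro member, 2.20 Å, is longer than that bond at the transition state of the trifluoromethyl member, 2.15 Å. C1 stands next to the group. What, then, of C3-C1? C3-C1 at the transition state of the trifluoromethyl member, 2.17 Å, is longer than that bond at the transition state of the nitro member, 2.05 Å. Which of the two new bonds has come further in the nitro member? C3-C1 is further along than O4-C2 at the transition state of the nitro member. And where on the path do the two transition states stand? The transition state is early in both members.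

The charge on the atom carrying the group has to be checked as well: the charge on C2 at the transition state of the trifluoromethyl member, 0.00 e, is more negative than that at the transition state of the nitro member, 0.08 e. And the two atoms that reach across from the other molecule? The two members are about the same in the charge on C3 and the charge on O4, all at the transition state.

Where does the step end? Computed for the two ring products, the reaction energy in electronic energy between the separate, relaxed molecules of the two sides at ωB97M-V/def2-TZVP//B3LYP-D3(BJ)/def2-SVP in the gas phase for the trifluoromethyl member, -38.5 kcal/mol, is higher than that for the nitro member, -41.4 kcal/mol.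

How do the barriers look in the calculation that built the geometries? There the barrier in electronic energy above the separated molecules at B3LYP-D3(BJ)/def2-SVP in the gas phase for the nitro member, -1.0 kcal/mol, is lower than that for the trifluoromethyl member, 4.2 kcal/mol.

Does the barrier go along with the C3-C1 distance at the transition state?

In this pair the lower barrier in electronic energy above the separated molecules at ωB97M-V/def2-TZVP//B3LYP-D3(BJ)/def2-SVP in the gas phase goes with the shorter C3-C1 distance at the transition state.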